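Bonds to track in `O=C(c1ccc[c:2](-[c:8]2[n:6][o:5][c:1](=O)[o:7]2)c1)C(F)(F)F>>O=C(c1ccc[c:2]([N:6]=[C:8]=[O:7])c1)C(F)(F)F.O=[C:1]=[O:5]`: C2-N6 forms, while C2-C8, N6-O5 and C1-O7 break. On top of those, C8-O7 rises to a double bond and O5-C1 rises to a double bond. That makes one bond formed, three broken and two gaining double-bond character, all in the same step.

Now the atoms, reading the left side. In `O=C(c1ccc[c:2](-[c:8]2[n:6][o:5][c:1](=O)[o:7]2)c1)C(F)(F)F` the five-membered ring runs C8, N6, O5, C1, O7 and back to C8, with a carbonyl oxygen on C1 outside the ring. C8 carries the aryl ring through C2. A trifluoroacetyl group stands meta to C2 on that aryl ring. None of its bonds appears among the changes, and it reaches the product intact. No drawn structure on either side has a formal charge.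

Take each atom in turn. N6 starts bonded to C8 and O5 and ends bonded to C8 and C2: it trades an oxygen for an aryl carbon. C8 starts with three neighbours, C2, N6 and O7, and ends with two, N6 and O7. O7 starts as a ring oxygen between C8 and C1 and ends as the terminal oxygen on C8. O5 starts between N6 and C1 and ends as a terminal oxygen on C1. C1 keeps its carbonyl oxygen, holds on to O5 and leaves as the central carbon of carbon dioxide, `O=C=O`.

The ring falls into two fragments: C1 with its two oxygens, and the chain N6, C8, O7. The aryl group ends on the nitrogen of that chain, shifted by one atom from C8 to its neighbour N6. Chain and aryl group make up the isocyanate `O=C=Nc1cccc(C(=O)C(F)(F)F)c1`.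

Energies are electronic, at B3LYP-D3(BJ)/def2-SVP; the barrier is counted from the minimum at the reactant end of the path; each number in a solvent rests on single points at the gas-phase geometries and is set against the gas phase; 0.5 kcal/mol or less counts as about the same. For this fragmentation the calculation finds a barrier of 42.1 kcal/mol in the gas phase. For acetonitrile, the conductor-like model raises the barrier by 0.1 kcal/mol; SMD leaves it unchanged to the tenth of a kcal/mol: both count as about the same as in the gas phase. For toluene, the conductor-like model leaves the barrier unchanged to the tenth of a kcal/mol; SMD raises it by 0.1 kcal/mol: both count as about the same as in the gas phase. In the conductor-like model the barrier comes out about the same in acetonitrile and in toluene: 0.1 kcal/mol apart. By charge is meant the IAO charge. The labelled atoms are the ring atoms C8, N6, O5, C1 and O7 plus the aryl carbon C2, and at them C2-N6 forms, C2-C8, N6-O5 and C1-O7 break, and C8-O7 and O5-C1 each rise to a double bond. At the transition state the labelled atoms bear 0.35 e more charge, signs aside, than at the reactant end of the path. Take 100 steps computed alike whose labelled atoms bear over 0.10 e more charge, signs aside, at the transition state: acetonitrile in the conductor-like model lowers the barrier in 62 of them, leaves it about the same in 21 and raises it in 17; this step is among the 21 with about the same barrier; in SMD acetonitrile leaves this step's barrier about the same.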